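Notes on this one, for later. What the forecaster could see: the structures of the two molecules, the bonds that change, the level, the medium and the question asked. What it could not see: any number of the calculation.

Names for these notes: partner A is `CC/[N:5]=[N+:9](/C)[O-:2]`, which bears O2, N5 and N9, and partner B is `[CH:7]#[CH:4]`, which bears C4 and C7. In partner A, N5 bears the ethyl group and is doubly bonded to N9. N9 bears the methyl group and O2, with the formal positive charge on N9 and the formal negative charge on O2. So N5 and O2 are the two ends of a three-atom chain with N9 in the middle. Partner B has nothing on its two carbons except hydrogen, and C4 and C7 are the two ends of its triple bond. Two bonds form: N5-C7 and O2-C4. The drawn product is a five-membered ring. N5-N9 drops to a single bond, and C7-C4 goes from a triple bond to a double bond as drawn.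

Now the reasoning from the structures alone. The forecaster pictured O2, N9 and N5 as a reluctant dipole. It thought the frontier orbitals of that dipole would match ethyne poorly. The forecaster argued that the nitrogen-nitrogen double bond would have to lose its pi character and that the new ring would pay that cost back poorly. It reasoned that the reaction should be far less favourable than cycloadditions of classical dipoles. It reasoned that ethyne would bring no activating substituent and that the ethyl and methyl groups would dampen reactivity further. The forecaster inferred its figure for the barrier from these points.

On the geometry, the forecaster thought that N5 would be the softer, more polarizable end and would make the shorter new bond to C7. It thought that O2 would be harder and less eager to bond to C4, and that its new bond would stay the longer of the two. The forecaster reasoned that a moderately exothermic reaction should place the transition state midway along the path. It concluded that the transition state would be central.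

Now the calculation, one question at a time: height, then lengths, then position. Unless something else is named, an energy here is an electronic energy at ωB97M-V/def2-TZVP on geometries from B3LYP-D3(BJ)/def2-SVP in the gas phase, and a barrier is counted from the complex of the two partners. The saddle point carries a single imaginary frequency of 524i cm-1, and the path has a single stage.

How high is the climb? With the saddle point and the minima on both sides kept as optimised at B3LYP-D3(BJ)/def2-SVP, the barrier in electronic energy above the complex of the two partners in the gas phase comes to 25.9 kcal/mol at B3LYP-D3(BJ)/def2-SVP, 24.7 kcal/mol at B3LYP-D3(BJ)/6-31G(d), 27.2 kcal/mol at M06-2X/6-31G(d), 24.4 kcal/mol at PBE0-D3(BJ)/def2-SVP and 29.7 kcal/mol at ωB97M-V/def2-TZVP. The blind forecast of 28.0 kcal/mol for the barrier in electronic energy above the complex of the two partners at ωB97M-V/def2-TZVP//B3LYP-D3(BJ)/def2-SVP in the gas phase lies 1.7 kcal/mol under the calculated value and counts as a hit. The far end of the path comes with a reaction energy of -30.8 kcal/mol in electronic energy between the minima at the two ends of the path at ωB97M-V/def2-TZVP//B3LYP-D3(BJ)/def2-SVP in the gas phase.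

On to the geometry of the saddle point. The optimised structure has N5-C7 measuring 2.07 Å at the transition state. The forecast of 2.15 Å for N5-C7 is 0.08 Å longer than the calculated value and counts as a hit. For the second new bond, the computed structure has O2-C4 measuring 1.99 Å. The forecast of 2.30 Å for O2-C4 is 0.31 Å longer than the calculated value. The guess that N5-C7 would be the shorter new bond does not hold: at this saddle point O2-C4 is the shorter. The closed ring has N5-C7 measuring 1.44 Å at the product end of the path and O2-C4 measuring 1.36 Å.

Last question: how far along is the saddle point? By bond order is meant the Wiberg bond order in the IAO basis, by charge the IAO charge, at B3LYP-D3(BJ)/def2-SVP. The new bonds stand with N5-C7 with a bond order of 0.40 at the transition state and O2-C4 with a bond order of 0.40. The bonds of the old framework appear as N5-N9 with a bond order of 1.34, C7-C4 with a bond order of 2.47 and N9-O2 with a bond order of 1.22. For the motion across the saddle, N5-C7 makes up 51% of the stretching of the two forming bonds in the imaginary mode, and O2-C4 makes up 49% of the stretching of the two forming bonds in the imaginary mode. Along the path N5-C7 and O2-C4 change together. N5-C7 has made 40% of its change in bond order at the transition state, and O2-C4 has made 37% of its change in bond order. On average the two forming bonds stand at 38% of their change in bond order. The blind forecast that the transition state would be central does not hold: the transition state is early.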